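`N#Cc1cccc([C@@H:1]2[CH:4]=[CH:8][O:6]2)c1`

No bond has to be made from scratch here, and the one to be broken is O6-C1, as you read off this step: `N#Cc1cccc([C@@H:1]2[CH:4]=[CH:8][O:6]2)c1>>N#Cc1cccc(/[CH:1]=[CH:4]/[CH:8]=[O:6])c1`. The step drawn here, read from left to right, is a four-electron ring opening of a 2H-oxete.

What do you have on the left? You have a four-membered ring, and you can walk round it from C1 to C4, on to C8, on to O6 and back to C1. C4 and C8 share the one double bond of that ring, and each of them carries one hydrogen. O6 is an ether oxygen, held by single bonds to C8 and to C1. C1 is the saturated carbon of the ring and a stereocentre as drawn: it carries one hydrogen and a benzene ring. What does that benzene ring carry? It has a cyano group meta to C1, and this group and the benzene ring stand unchanged on both sides of the arrow. Neither structure has a formal charge.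

Now take the bonds one at a time. Which one breaks? O6-C1 breaks, and with it the four-membered ring is lost. Does any new pair of atoms become bonded? No: the other three changes fall on pairs that are already joined. O6-C8 rises to a double bond. C4-C1 rises to a double bond. C8-C4 drops to a single bond.

What is new on the right? It is an open chain with two new double bonds. C8 is now an aldehyde carbon that keeps its hydrogen, O6 is a carbonyl oxygen with no second partner, and C1 has lost its stereocentre and is drawn trans across C4-C1, its benzene ring opposite C8.

B3LYP-D3(BJ)/def2-SVP, gas phase, for energies, geometries and harmonic frequencies alike; in this class one molecule passes through the saddle point, and both barriers count from the reactant at its lowest located minimum. Vibrations keep half a quantum each even at absolute zero: the zero-point energy; its change on the way to the saddle point goes into the barrier. 18.0 kcal/mol in electronic energy, 16.7 kcal/mol with zero-point energy: a correction of -1.3 kcal/mol. Over 212 counted reactions of the class: a median of -1.8 kcal/mol, -2.0 kcal/mol to -1.3 kcal/mol for four in five. Taking 1.8 kcal/mol off the electronic barrier of each of these reactions gave the one with zero-point energy to within 0.5 kcal/mol in at least four cases in five: the margin to keep. Here: 18.0 kcal/mol less 1.8 kcal/mol leaves 16.2 kcal/mol, against 16.7 kcal/mol computed: 0.5 kcal/mol apart, inside the margin.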